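A: Here is the step: `[Rh+2:3]<-1<-2<-3<-4([O:5]C(C(C)(C)C)=[O:1])(<-[c]5([c]1([c-]4([c]3([c]25C)C)C)C)C)<-[n:6]1c(/C=C/c2ccccc2)ccnc1-c1cccc[cH:4]1>>[Rh+2:3]<-1<-2<-3<-45(<-[n:6]6c(ccnc6-c6cccc[c:4]65)/C=C/c5ccccc5)(<-[O:5]=C([OH:1])C(C)(C)C)<-[c-]5(C)[c]4([c]3([c]2(C)[c]15C)C)C`. In the drawing Rh3-C4 and H4-O1 form while C4-H4 breaks.

B: What happens here is a carbon-hydrogen cleavage at rhodium in which a bound carboxylate takes the hydrogen.

A: Where do the numbers come from?

B: OrbMol v2 (a neural network potential) gave the geometries and energies.

A: What sits on the metal?

B: The ligands on Rh3 at the start include pentamethylcyclopentadienyl and pivalate. Nitrogen N6 sits on Rh3 as well. It belongs to a six-membered ring with two nitrogens, and that ring carries a styryl group on one flank of N6 and a phenyl ring on the other. C4 is an ortho carbon of that phenyl ring, and H4 sits on it.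

A: And the pivalate?

B: O5 is the oxygen on the metal. O1 is the free oxygen, double-bonded to the carboxylate carbon, and a tert-butyl group sits on that carbon.

A: What does the end drawing look like?

B: C4 on Rh3 closes a five-membered ring through N6. The former H4 sits on O1, and pivalic acid stays on the metal through O5. The methylated ring stays on Rh3 in both drawings.

A: The drawings give connections alone. How far is C4 from the metal at each point?

B: At the start C4 touches Rh3, a contact that is not drawn. Rh3-C4 goes from 2.57 Å in the starting form to 2.22 Å at the top of the barrier and to 2.04 Å in the final form.

A: And how does the hydrogen travel between its two partners?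

B: C4-H4 moves from 1.10 Å in the starting form to 1.33 Å at the top of the barrier. H4-O1 is 1.33 Å at the top of the barrier and 0.98 Å in the final form. At the top of the barrier the angle C4-H4-O1 comes to 165°.

A: Do the other atoms on the metal keep their places?

B: Rh3-N6 passes from 2.14 Å in the starting form to 2.13 Å at the top of the barrier and to 2.11 Å in the final form. At the top of the barrier Rh3-O5 stands at 2.10 Å; it is 2.05 Å in the starting form and 2.17 Å in the final form.

A: What do the angles at the metal look like?

B: At the top of the barrier the angle N6-Rh3-C4 is 77°, in the final form 79°. At the top of the barrier the angle O5-Rh3-C4 comes to 101°.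

A: How were the energies obtained?

B: OrbMol v2 imitates ωB97M-V/def2-TZVPD; a small network trained at this level on similar steps corrected its electronic energies.

A: What charge does the system carry?

B: The whole bears a single positive charge overall, and the counterion was left out. The zero is the starting form, with gas-phase electronic energy. The forward path takes a climb of 6.3 kcal/mol to the saddle point. One initial conformer underlies the barrier.

A: Where does the step end up on that scale?

B: The second minimum sits 9.2 kcal/mol below the first.

A: What do these energies leave out?

B: Electronic energies contain no zero-point energy, while a hydrogen moves in this step. The start is the form with one arm of the carboxylate free, and the cost of getting there from the chelate is not counted.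

A: And the steps around this one?

B: Only this step of the cycle was computed.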